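How far along its path does the saddle point of this step lie, and how does that stand beside the other steps of its class?

Let us begin at the reactant end of the path, before any bond has started to change, and read what is drawn there. The whole step reads `[N-:4]=[N+:7]=[O:9].CC(=O)[C:2]1=[CH:8]CCCC1>>CC(=O)[C@:2]12CCCC[C@H:8]1[N:4]=[N:7][O:9]2`. The step drawn here, read from left to right, is a 1,3-dipolar cycloaddition of nitrous oxide to an alkene.

At the reactant end there are two partners. The first is nitrous oxide, `[N-:4]=[N+:7]=[O:9]`, a chain of three atoms. N4 stands at one end with a formal negative charge, N7 stands in the middle with a formal positive charge, and O9 stands at the other end. Both N4-N7 and O9-N7 are drawn as double bonds.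

The second partner is `CC(=O)[C:2]1=[CH:8]CCCC1`, a six-membered carbon ring with one double bond, C2-C8. Now look at what stands on those two carbons. C2 carries an acetyl group, whose carbonyl carbon is bonded directly to C2, and C2 has no hydrogen. C8 carries one hydrogen. The rest of the ring is four methylene groups, one of them bonded to C2 and one to C8.

Now follow the labels across the arrow to `CC(=O)[C@:2]12CCCC[C@H:8]1[N:4]=[N:7][O:9]2`. Two bonds form: O9-C2 and N4-C8. The oxygen end of the chain therefore arrives at the carbon with the acetyl group, and the nitrogen end arrives at the carbon with the hydrogen. C2-C8 drops to a single bond, and O9-N7 drops to a single bond. N4-N7 is drawn as a double bond on both sides of the arrow, and the product carries no formal charges at N4 and N7.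

In the product, C2 is bonded to O9, C8, a ring methylene group and the acetyl carbon. C8 is bonded to N4, C2, a ring methylene group and its hydrogen. The six-membered carbon ring remains, and a new ring closes through C2, O9, N7, N4 and C8, sharing the C2-C8 bond with the carbon ring.

Between the two ends of the path lies the saddle point. There the reacting atoms form a ring of five atoms, and the acetyl carbonyl group is s-cis to the reacting double bond, C2-C8.

How far a bond has come means the share that it has made of its change in Wiberg bond order between the path's two ends; energies are electronic, at B3LYP-D3(BJ)/def2-SVP, in the gas phase, counted from the complex of the two partners. The step has a barrier of 29.4 kcal/mol and a reaction energy of 0.0 kcal/mol. At the saddle point O9-C2 measures 2.14 Å (bond order 0.29) and N4-C8 measures 1.92 Å (bond order 0.49). The 71 steps of its class, computed alike, have a median of 42% for how far the two forming bonds have come at the saddle point, and eight of ten lie between 39% and 46%; here it is 41% on the mean: this step lies inside that span. Halved at the median of their reaction energies, +0.9 kcal/mol, these steps show a median of 40% at the saddle points of the half with the lower reaction energies and of 44% in the other half: in this class the bonds have come less far at the saddle points of the steps with the lower reaction energies; this step is of the half with the lower reaction energies. Its class beside two others computed alike, in the order of their median reaction energies; each gives that median and the median of how far the bonds have come at the saddle points: a 1,3-dipolar cycloaddition of an azomethine imine to an alkene, 120 steps: -37.5 kcal/mol, 31%; a 1,3-dipolar cycloaddition of a sulfine (a thiocarbonyl oxide) to an alkene, 299 steps: -30.6 kcal/mol, 37%; this step's class, 71 steps: +0.9 kcal/mol, 42%. A next step of this step's class has 4 points to allow for around the class's median: eight of ten or more of its steps keep within that; less far the lower that next step's reaction energy. With the geometries unchanged, a better level, ωB97M-V/def2-TZVP, gives this step a barrier of 33.5 kcal/mol and a reaction energy of -7.4 kcal/mol. At ωB97M-V/def2-TZVP the median reaction energy for this step's class would be about -5 kcal/mol in place of +0.9 kcal/mol, so over half of the steps counted for it are downhill, not uphill. At ωB97M-V/def2-TZVP the median reaction energy for the 1,3-dipolar cycloaddition of a sulfine to an alkene would be about -27 kcal/mol in place of -30.6 kcal/mol.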